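The bonds to be made and broken in `CC[C:7](C)=[N+:6]=[N-:2].O=[N+]([O-])[CH:5]=[CH2:9]>>CC[C@:7]1(C)[N:6]=[N:2][C@@H:5]([N+](=O)[O-])[CH2:9]1`: which are they, what sits at the reacting atoms, and what does the barrier of this step come to?

As drawn, from left to right, this step is a 1,3-dipolar cycloaddition of a diazo compound to an alkene.

Two bonds have to be made, C7-C9 and N2-C5, and no bond breaks outright. C7-N6 drops to a single bond, and C9-C5 drops to a single bond. N6 and N2 are joined by a double bond as drawn on both sides of the arrow.

The diazo compound `CC[C:7](C)=[N+:6]=[N-:2]` carries a methyl group and an ethyl group on its carbon C7, which bears no hydrogen. C7 is double-bonded to the inner nitrogen N6, which has a formal positive charge, and N6 is double-bonded to the terminal nitrogen N2, which has a formal negative charge. The partner, nitroethene `O=[N+]([O-])[CH:5]=[CH2:9]`, has its carbon-carbon double bond between C5 and C9. C5 bears the nitro group and one hydrogen, and C9 is a methylene end with two hydrogens. The two ends of the diazo unit, C7 and N2, each take up one alkene carbon: C7 the methylene end C9, and N2 the nitro-bearing C5.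

The product `CC[C@@:7]1(C)[CH2:9][C@H:5]([N+](=O)[O-])[N:2]=[N:6]1` holds a new five-membered ring, running C7, N6, N2, C5, C9, with no formal charge left on N6 or N2. C7 now bears the methyl group, the ethyl group, N6 and C9; C5 bears the nitro group, one hydrogen, N2 and C9. Both are drawn as stereocentres.

Electronic energies in the gas phase, barriers from the complex of the two partners; both levels on geometries from B3LYP-D3(BJ)/def2-SVP. Counted from the separated molecules this step's barrier at B3LYP-D3(BJ)/def2-SVP is negative, -1.8 kcal/mol: the two first bind to a complex 7.6 kcal/mol below them, and the saddle point still lies below where they started; so the barriers here count from that complex. The depth of the complex is no sharp number here: in a double-zeta basis close partners borrow each other's basis functions, and that lowers both the complex and the transition state by a few kcal/mol against the separated molecules. +1.1 kcal/mol: by so much this step's barrier moves from B3LYP-D3(BJ)/def2-SVP, 5.8 kcal/mol, to ωB97M-V/def2-TZVP, 6.9 kcal/mol. Its class, 674 steps computed alike, has a median of +2.0 kcal/mol for that change, with eight of ten from +1.0 kcal/mol to +3.0 kcal/mol: this step lies inside that span. A next step of this class computed alike: its barrier at B3LYP-D3(BJ)/def2-SVP plus the class's median, give or take 1.0 kcal/mol, is what to expect at ωB97M-V/def2-TZVP: it held in eight of ten or more of these steps. For this step the sum is 7.8 kcal/mol and the barrier at ωB97M-V/def2-TZVP 6.9 kcal/mol: 0.9 kcal/mol apart, within the allowance; taken as it is, the barrier at B3LYP-D3(BJ)/def2-SVP misses that at ωB97M-V/def2-TZVP by 1.1 kcal/mol; this step is itself among the 674 steps counted.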